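`C[C:10]1=[CH:6][CH:13]=[C:4](c2ccco2)[CH2:3][CH2:12]1.[CH2:11]=[CH2:7]`

A furan ring on C4 stands next to the reacting carbon C3 of `C[C:10]1=[CH:6][CH:13]=[C:4](c2ccco2)[CH2:3][CH2:12]1`, and a methyl group on C10 stands next to the reacting carbon C12. The other reactant, `[CH2:11]=[CH2:7]`, is ethene, with no group on C11 or C7. The whole step is `C[C:10]1=[CH:6][CH:13]=[C:4](c2ccco2)[CH2:3][CH2:12]1.[CH2:11]=[CH2:7]>>C[c:10]1[cH:6][cH:13][c:4](-c2ccco2)[cH:3][cH:12]1.[CH3:11][CH3:7]`. The step drawn here, read from left to right, is a transfer of two hydrogens from a dihydroarene to an alkene, drawn as one step. The product side holds `C[c:10]1[cH:6][cH:13][c:4](-c2ccco2)[cH:3][cH:12]1`, a benzene ring bearing the methyl group and the furan ring, and `[CH3:11][CH3:7]`, ethane. The carbon ring of the dihydroarene has six members. Its two double bonds are C10-C6 and C13-C4. C3 and C12 are methylene carbons bonded to each other, with H3 on C3 and H12 on C12. Two bonds break: H3-C3 and C12-H12. Two bonds form: H3-C11 and H12-C7, one new bond to each carbon of ethene. C11-C7 drops to a single bond. On the ring, C3-C12, C3-C4, C12-C10 and C6-C13 are single bonds in the reactant and bonds of the benzene ring in the product. C10-C6 and C13-C4 also end as bonds of the benzene ring. C3 and C12 end as ring carbons with one hydrogen each, and C11 and C7 end as methyl carbons. A reaction energy here is the product side's energy less the reactant side's, taken between the separate, relaxed molecules of the two sides; the class is one in which two molecules become two others; the level is B3LYP-D3(BJ)/def2-SVP in the gas phase, for geometries and harmonic frequencies too. A correction of +0.7 kcal/mol leads from this step's reaction energy of -38.9 kcal/mol in electronic energy to -38.2 kcal/mol with zero-point energy. The correction is a change in zero-point energy, the energy that every vibration keeps even at absolute zero: the product side's zero-point energy less the reactant side's. Leaving the class aside and counting all 2,488 computed steps in which two molecules become two others, none larger than 24 non-hydrogen atoms, the corrections have +1.2 kcal/mol as their median, and four in five of them lie from -0.2 kcal/mol to +1.8 kcal/mol; so the rule by the count of molecules reads, for a step of no known class: its electronic reaction energy unchanged, with 1.8 kcal/mol as the margin. A step run backwards has the opposite correction, though, so that estimate holds only for steps like those counted. In this one class 50 steps are counted: median correction +1.2 kcal/mol, four fifths of them between +0.7 kcal/mol and +1.4 kcal/mol; the step told here stands at the lower end of that range. Knowing the class sharpens the estimate: add 1.2 kcal/mol to the electronic reaction energy of a further step to reach the one with zero-point energy, margin 0.5 kcal/mol, that range's farthest reach from its median, which covers at least four in five of the counted steps; a margin here is on the correction alone, not on the reaction energy's own accuracy. This step by the count of molecules: -38.9 kcal/mol unchanged, against -38.2 kcal/mol from the calculation, a gap of 0.7 kcal/mol, inside the count's margin of 1.8 kcal/mol. With the class known, -38.9 kcal/mol plus 1.2 kcal/mol comes to -37.7 kcal/mol, which leaves 0.5 kcal/mol to the computed -38.2 kcal/mol, inside the class's margin of 0.5 kcal/mol; on this step the class's rule is the closer of the two.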